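Which bonds have to be made and broken? Read them off the reaction as drawn: `[CH:2]#[N+:3][CH2-:6].CO/[CH:9]=[CH:8]/[N+](=O)[O-]>>CO[C@H:9]1[CH2:6][N:3]=[CH:2][C@@H:8]1[N+](=O)[O-]`. As drawn, from left to right, this step is a 1,3-dipolar cycloaddition of a nitrile ylide to an alkene.

What is each molecule? The left-hand one is the ylide: C2 carries one hydrogen and a triple bond to N3, N3 bears a formal positive charge, and N3 is joined to C6, a methylene end with a formal negative charge. The right-hand one is the alkene, with C8 and C9 joined by a double bond and one hydrogen on each. Which groups sit there? C9 bears a methoxy group through its oxygen, C8 bears a nitro group through its nitrogen, and the two stand trans across the double bond as drawn. Which bonds change? C2-C8 forms, C6-C9 forms, and C8-C9 drops to a single bond; nothing on the drawing breaks outright. The product is a ring of five atoms, with N3 doubly bonded to C2, C6 as a ring methylene, and C8 and C9 drawn as stereocentres.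

A solvent model enters by single points alone, on the geometries optimised in the gas phase; the barriers told here are electronic energies, all at B3LYP-D3(BJ)/def2-SVP; every barrier is taken from the separated molecules. For this step a barrier of 4.5 kcal/mol in the gas phase stands beside one of 5.3 kcal/mol in a conductor-like polarizable continuum model of toluene, a shift of +0.8 kcal/mol with the change of medium. With 166 steps of this class counted, a median shift of +1.0 kcal/mol is found, and a span of +0.5 kcal/mol to +1.5 kcal/mol for eight of ten; this step belongs to those counted and lies within that span. Where a further step of this class comes in, add 1.0 kcal/mol to the value in the gas phase, and the result estimates that step's barrier in the conductor-like model of toluene; the margin that goes with the estimate is 0.5 kcal/mol, the span's greatest distance from the median; no error of a continuum model is in that margin, only the spread of the shift. On the present step 4.5 kcal/mol plus 1.0 kcal/mol comes out at 5.5 kcal/mol, and the calculation in the conductor-like model of toluene has 5.3 kcal/mol; the gap, 0.2 kcal/mol, lies inside the margin; without the 1.0 kcal/mol of the rule the gap is 0.8 kcal/mol.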